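Two bonds have to be made in `FC(F)[C:7]#[N+:9][CH2-:2].C[C:3](C(F)(F)F)=[O:1]>>C[C@:3]1(C(F)(F)F)[C:7](C(F)F)=[N:9][CH2:2][O:1]1`: C7-C3 and C2-O1. No bond has to break outright as drawn. I read the first partner. C7 bears the difluoromethyl group and is bound to N9. N9 carries the formal positive charge, and the methylene end C2 on N9 carries the formal negative one. Now the second partner. C3 is the carbonyl carbon, with a methyl group and a trifluoromethyl group on it, and O1 is its oxygen. C3-O1 drops to a single bond, and C7-N9 drops from a triple to a double bond. C7 bonds to C3 and C2 bonds to O1, so a ring closes. I count its atoms in the product: C3, C7, N9, C2 and O1, five in all.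

As drawn, from left to right, this step is a 1,3-dipolar cycloaddition of a nitrile ylide to a carbonyl group.

I take the saddle point and the minima on both sides as optimised at B3LYP-D3(BJ)/def2-SVP. Every other level is a single point on those structures. What is open? How high is the barrier at each level? How far does it differ from one level to the next? And what does each level give for the reaction energy?

Now I need energies, and I fix the setting, unless another is named: electronic energy, B3LYP-D3(BJ)/def2-SVP, the gas phase, with a barrier measured from the complex of the two partners. I commit to an order: the level with the same functional and the other basis set, then the level that changes both. The shift comes ahead of the barriers. From B3LYP-D3(BJ)/def2-SVP to B3LYP-D3(BJ)/6-31G(d)//B3LYP-D3(BJ)/def2-SVP the barrier, counted from the complex of the two partners, moves by 0.9 kcal/mol: the two values count as about the same; both barriers are in electronic energy in the gas phase.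

Now the barriers themselves, in that same order. I start from the level of the geometry, where the calculation has a 2.8 kcal/mol barrier above the complex of the two partners, in electronic energy at B3LYP-D3(BJ)/def2-SVP in the gas phase. With the other basis set I get a 1.9 kcal/mol barrier above the complex of the two partners, in electronic energy at B3LYP-D3(BJ)/6-31G(d)//B3LYP-D3(BJ)/def2-SVP in the gas phase. The remaining level gives a 1.7 kcal/mol barrier above the complex of the two partners, in electronic energy at PBE0-D3(BJ)/def2-TZVP//B3LYP-D3(BJ)/def2-SVP in the gas phase.

That leaves the two ends of the path, and I keep the same order. The level of the geometry gives a reaction energy that comes to -50.8 kcal/mol between the minima at the two ends of the path, in electronic energy at B3LYP-D3(BJ)/def2-SVP in the gas phase. Next I have a reaction energy that comes to -52.9 kcal/mol between the minima at the two ends of the path, in electronic energy at B3LYP-D3(BJ)/6-31G(d)//B3LYP-D3(BJ)/def2-SVP in the gas phase. Last I write down a reaction energy that comes to -56.3 kcal/mol between the minima at the two ends of the path, in electronic energy at PBE0-D3(BJ)/def2-TZVP//B3LYP-D3(BJ)/def2-SVP in the gas phase.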